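Let us begin with what the forecaster had on the desk, and what it lacked. It saw the two drawn structures, the list of bonds that change, the method and the medium. It saw no energy, no distance and no bond order. You can put yourself in the same seat by looking at the reaction as drawn: `C=[C:9]1[C:6](=C)C[C:2]#[C:5][NH:3]1>>C=[C-:9][NH+:3]=[C:5]=[C:2]1C[C:6]1=C`.

What do the drawings alone tell you? The reactant `C=[C:6]1C[C:2]#[C:5][NH:3][C:9]1=C` is a single ring that holds a triple bond, C5-C2, and an N-H group, N3. Two ring carbons, C9 and C6, each carry a methylene group outside the ring. In the product `C=[C-:9][NH+:3]=[C:5]=[C:2]1C[C:6]1=C` that ring has been opened. C6-C2 forms, C9-C6 breaks, and what remains is a small carbon ring with its methylene group still on C6. That small ring is joined through C2 to a chain of cumulated double bonds running over C5 to N3. As drawn, N3 bears a formal positive charge and C9 a formal negative one.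

How did the forecaster reason from there? The forecaster pictured the step as a ring contraction in which C6 would let go of C9 and attach itself to C2. It reasoned that the electron pair of the old bond would stay on C9. The forecaster argued that separated charges with no solvent around them, and a three-membered ring on top, should place the product high above the reactant. From that it inferred a transition state that should look like the product. The new bond was expected to be close to a stretched single bond already, and the old bond was expected to be pulled out beyond anything one would call a single bond. The forecaster thought that the migrating carbon would get no special help in the bridging arrangement. It reasoned that the negative charge on C9 would be poorly accommodated, and that this should push the barrier up.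

Now to the calculation, geometry first. What do the reacting atoms look like at the saddle point? They form a ring of five atoms, and the vibration that carries the molecule over the top has a single imaginary frequency of 451i cm-1. Take the forming bond. The optimised structure has C6-C2 measuring 1.51 Å at the transition state, on its way to C6-C2 measuring 1.43 Å at the product end of the path. On this distance, the blind forecast of 1.80 Å for C6-C2 at the transition state was 0.29 Å too long.

And the bond that is given up? It starts as C9-C6 measuring 1.50 Å at the reactant end of the path, and the saddle point shows C9-C6 measuring 2.22 Å at the transition state. The forecast of 2.15 Å for C9-C6 was 0.07 Å too short, which counts as a hit.

Distances are one way to look at a bond; the sharing of electrons is another. A word on terms: by bond order is meant the Wiberg bond order in the IAO basis, by charge the IAO charge, at B3LYP-D3(BJ)/def2-SVP. In these terms you find a C6-C2 bond order of 0.86 at the transition state and a C9-C6 bond order of 0.30. The two neighbouring bonds take part as well, with an N3-C9 bond order of 1.33 and a C5-C2 bond order of 1.77. How far along is the whole change? Here on average the two forming and breaking bonds stand at 77% of their change in bond order. Regarding the place of the saddle point on the path, the blind forecast that the transition state would be late holds: the transition state is late.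

Which of the two bonds does the imaginary mode move? In that mode C9-C6 makes up 94% of the stretching of the two forming and breaking bonds in the imaginary mode. And along the path the bonds change in one stage.

That leaves the energies. You need the convention before any number: what follows is electronic energy at M06-2X/def2-TZVP on geometries from B3LYP-D3(BJ)/def2-SVP in the gas phase wherever nothing else is named, with each barrier counted from the minimum at the reactant end of the path. How does the product end compare with the start? The two ends of the path are separated by a 48.2 kcal/mol reaction energy in electronic energy between the minima at the two ends of the path at M06-2X/def2-TZVP//B3LYP-D3(BJ)/def2-SVP in the gas phase. How high is the top? The computed profile has a barrier in electronic energy above the minimum at the reactant end of the path at M06-2X/def2-TZVP//B3LYP-D3(BJ)/def2-SVP in the gas phase that comes to 64.8 kcal/mol. Against that number, the blind forecast of 42.0 kcal/mol for the barrier in electronic energy above the minimum at the reactant end of the path at M06-2X/def2-TZVP//B3LYP-D3(BJ)/def2-SVP in the gas phase was 22.8 kcal/mol too low.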